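`C[C:4]#[N+:9][N-:2]/[CH:8]=[C:10](/F)[CH3:3]`

C4, the nitrile carbon, carries a methyl group and is drawn triply bonded to N9, which bears the formal positive charge. N2 bears the formal negative charge and stands next to C8, the near carbon of the vinyl group. C8 is double-bonded to C10, and C10 carries a fluorine atom and the methyl carbon C3, whose hydrogen H3 is the atom that moves. The whole change is drawn as `C[C:4]#[N+:9][N-:2]/[CH:8]=[C:10](/F)[CH3:3]>>C/[CH:4]=[N:9]/[N:2]=[CH:8]\[C:10](F)=[CH2:3]`. H3 leaves C3 and ends on C4, so H3-C3 breaks and H3-C4 forms. C3-C10 rises to a double bond, C10-C8 drops to a single bond, and C8-N2 rises to a double bond, while N9-C4 is triple on the left and double on the right. The step drawn here, read from left to right, is a [1,6] shift of hydrogen from a methyl group, cis to the dipole on the far carbon of the vinyl group, to the nitrile carbon of an N-vinyl nitrile imine, giving an azine. This shift is one of two rival steps of this nitrile imine, and this calculation does not show it to beat the other, ring closure to a 4H-pyrazole.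

How high is the saddle point between these two structures? Does that height stay the same from one kind of energy to the next? And how does it respond when the same geometries go to other levels? Unless something else is named, barriers are counted from the reactant at its lowest located minimum and given in electronic energy, in the gas phase, at ωB97M-V/def2-TZVP//B3LYP-D3(BJ)/def2-SVP. Electronic energy comes first. In the calculation, the shift of H3 faces a barrier that comes to 26.6 kcal/mol above the reactant at its lowest located minimum, in electronic energy at ωB97M-V/def2-TZVP//B3LYP-D3(BJ)/def2-SVP in the gas phase.

Zero-point energy is the vibrational energy that a molecule retains in its vibrational ground state. With this term included, the same saddle point presents a barrier that comes to 23.9 kcal/mol above the reactant at its lowest located minimum, in electronic energy with zero-point energy at ωB97M-V/def2-TZVP//B3LYP-D3(BJ)/def2-SVP in the gas phase. At B3LYP-D3(BJ)/def2-SVP in the gas phase, electronic energy with zero-point energy in place of electronic energy lowers the barrier, counted from the reactant at its lowest located minimum, by 2.7 kcal/mol. Enthalpy is the next kind, and the saddle point presents a barrier that comes to 22.9 kcal/mol above the reactant at its lowest located minimum, in enthalpy at ωB97M-V/def2-TZVP//B3LYP-D3(BJ)/def2-SVP in the gas phase. At B3LYP-D3(BJ)/def2-SVP in the gas phase, enthalpy in place of electronic energy lowers the barrier, counted from the reactant at its lowest located minimum, by 3.7 kcal/mol. In free energy, the harmonic treatment leaves a barrier that comes to 25.7 kcal/mol above the reactant at its lowest located minimum, in free energy (harmonic, 1 atm) at ωB97M-V/def2-TZVP//B3LYP-D3(BJ)/def2-SVP in the gas phase. At B3LYP-D3(BJ)/def2-SVP in the gas phase, free energy (harmonic, 1 atm) in place of electronic energy moves the barrier, counted from the reactant at its lowest located minimum, by 0.9 kcal/mol: the two values count as about the same. The low modes, treated after Grimme, give a barrier that comes to 25.1 kcal/mol above the reactant at its lowest located minimum, in free energy (low modes after Grimme, 1 atm) at ωB97M-V/def2-TZVP//B3LYP-D3(BJ)/def2-SVP in the gas phase. At B3LYP-D3(BJ)/def2-SVP in the gas phase, free energy (low modes after Grimme, 1 atm) in place of electronic energy lowers the barrier, counted from the reactant at its lowest located minimum, by 1.5 kcal/mol. The standard state is the final term here: the harmonic treatment carries a barrier that comes to 25.7 kcal/mol above the reactant at its lowest located minimum, in free energy (harmonic, 1 M) at ωB97M-V/def2-TZVP//B3LYP-D3(BJ)/def2-SVP in the gas phase, and the treatment after Grimme carries a barrier that comes to 25.1 kcal/mol above the reactant at its lowest located minimum, in free energy (low modes after Grimme, 1 M) at ωB97M-V/def2-TZVP//B3LYP-D3(BJ)/def2-SVP in the gas phase.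

The kind of energy now returns to electronic, and the method varies: level after level on the same structures (the saddle point and the minima on both sides, from B3LYP-D3(BJ)/def2-SVP), the barrier in electronic energy above the reactant at its lowest located minimum in the gas phase reads 25.0 kcal/mol at B3LYP-D3(BJ)/def2-SVP, 27.4 kcal/mol at M06-2X/6-311+G(d,p), 25.6 kcal/mol at ωB97X-D/6-311+G(d,p), 25.9 kcal/mol at ωB97X-D/def2-SVP and 26.6 kcal/mol at ωB97M-V/def2-TZVP. Three of these levels can be set beside the level of the geometries. Going from B3LYP-D3(BJ)/def2-SVP to M06-2X/6-311+G(d,p)//B3LYP-D3(BJ)/def2-SVP, in electronic energy in the gas phase, raises the barrier, counted from the reactant at its lowest located minimum, by 2.4 kcal/mol. In the same comparison, going from B3LYP-D3(BJ)/def2-SVP to ωB97X-D/6-311+G(d,p)//B3LYP-D3(BJ)/def2-SVP, in electronic energy in the gas phase, moves the barrier, counted from the reactant at its lowest located minimum, by 0.6 kcal/mol: the two values count as about the same. Likewise, going from B3LYP-D3(BJ)/def2-SVP to ωB97X-D/def2-SVP//B3LYP-D3(BJ)/def2-SVP, in electronic energy in the gas phase, moves the barrier, counted from the reactant at its lowest located minimum, by 0.9 kcal/mol: the two values count as about the same.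

The path ends at the azine `C=C(F)/C=N\N=C\C`. The step has a reaction energy of -22.3 kcal/mol between the minima at the two ends of the path, in electronic energy at B3LYP-D3(BJ)/def2-SVP in the gas phase. The step shows a reaction energy of -28.8 kcal/mol between the minima at the two ends of the path, in electronic energy at ωB97M-V/def2-TZVP//B3LYP-D3(BJ)/def2-SVP in the gas phase.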